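All four paths start from one pair of molecules: the diene `Cl[C:3]1=[CH:6]C[CH:1]=[CH:8]1` and the aldehyde `C1CC([CH:5]=[O:2])C1`. In the diene, C3 carries the chlorine atom, and a methylene carbon joins C1 to C6, closing a ring of five atoms. In the aldehyde, C5 carries the cyclobutyl group and is double-bonded to O2. The two ends of the diene, C1 and C6, are the atoms that take up C5 and O2, and there are two ways of pairing them. In the para pairing, drawn as `Cl[C:3]1=[CH:6]C[CH:1]=[CH:8]1.C1CC([CH:5]=[O:2])C1>>Cl[C:3]1=[CH:8][C@@H:1]2C[C@H:6]1[O:2][C@H:5]2C1CCC1`, C1-C5 and C6-O2 form. In the meta pairing, drawn as `Cl[C:3]1=[CH:6]C[CH:1]=[CH:8]1.C1CC([CH:5]=[O:2])C1>>Cl[C:3]1=[CH:8][C@H:1]2C[C@@H:6]1[C@H:5](C1CCC1)[O:2]2`, C6-C5 and C1-O2 form. The remaining drawn changes are shared by both pairings: C5-O2 drops to a single bond, C1-C8 and C3-C6 drop to single bonds, and C3-C8 rises to a double bond.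

Each pairing then divides again. The reacting atoms form a ring of six atoms at the transition state, and that ring comes in an exo and an endo form, named with the cyclobutyl group as reference. The four products are accordingly `ClC1=C[C@@H]2C[C@H]1O[C@H]2C1CCC1` for exo para, `ClC1=C[C@H]2C[C@@H]1[C@H](C1CCC1)O2` for exo meta, `ClC1=C[C@@H]2C[C@H]1O[C@@H]2C1CCC1` for endo para and `ClC1=C[C@@H]2C[C@H]1[C@H](C1CCC1)O2` for endo meta. Three questions stand open. How far have the new bonds come at each transition state? How high does each one lie? And what distinguishes the four saddle points beyond their height?

The first question concerns the changing bonds, and throughout this discussion the bond orders are of Wiberg's kind, in the IAO basis, at B3LYP-D3(BJ)/def2-SVP. Start with the para pairing in its exo form. The optimised structure has lengths of 1.98 Å for C1-C5 and 2.05 Å for C6-O2 at the transition state of the exo para path, and here the two forming bonds have made 46% of their change in bond order on average. Turning to the meta pairing, again in its exo form, the saddle point shows lengths of 1.94 Å for C6-C5 and 2.11 Å for C1-O2 at the transition state of the exo meta path, and the two forming bonds have made 44% of their change in bond order on average. Back in the para pairing, the endo form has lengths of 1.99 Å for C1-C5 and 2.02 Å for C6-O2 at the transition state of the endo para path, and the two forming bonds have made 46% of their change in bond order on average. The endo form of the meta pairing completes the set with lengths of 1.97 Å for C6-C5 and 2.05 Å for C1-O2 at the transition state of the endo meta path, and the two forming bonds have made 45% of their change in bond order on average.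

Now the heights of these four structures. By way of convention, unless something else is named, barriers are counted from the separated molecules and given in electronic energy, in the gas phase, at ωB97M-V/def2-TZVP//B3LYP-D3(BJ)/def2-SVP. For the four saddle points, in rising order of the barrier in electronic energy above the separated molecules at ωB97M-V/def2-TZVP//B3LYP-D3(BJ)/def2-SVP in the gas phase: the endo meta path, 18.2 kcal/mol; the exo meta path, 19.5 kcal/mol; the endo para path, 20.9 kcal/mol; the exo para path, 22.3 kcal/mol. Of the two meta forms, the calculation reports that the endo meta path is favoured over the exo meta path, of the paths computed. Between this pair, the barrier in electronic energy above the separated molecules at ωB97M-V/def2-TZVP//B3LYP-D3(BJ)/def2-SVP in the gas phase of the exo meta path lies 1.3 kcal/mol above that of the endo meta path. Across the pairings, the barrier in electronic energy above the separated molecules at ωB97M-V/def2-TZVP//B3LYP-D3(BJ)/def2-SVP in the gas phase of the endo para path lies 2.7 kcal/mol above that of the endo meta path. The series as a whole spans a range of 4.1 kcal/mol between the lowest and the highest value of the barrier in electronic energy above the separated molecules at ωB97M-V/def2-TZVP//B3LYP-D3(BJ)/def2-SVP in the gas phase in the series.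

What distinguishes the transition states? Where along the path do they stand? On this point, the transition state is central in all four paths. How evenly are the two new bonds made in each structure? The calculation assigns a synchronicity of 0.84 at the transition state of the exo para path, a synchronicity of 0.78 at the transition state of the exo meta path and a synchronicity of 0.86 at the transition state of the endo para path. The fourth structure comes to a synchronicity of 0.83 at the transition state of the endo meta path. Which new bond has come further in the meta pairing? In its endo form, at the transition state of the endo meta path, C1-O2 is less advanced than C6-C5. In its exo form, C6-C5 is further along than C1-O2 at the transition state of the exo meta path.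

Each path also ends in its own product. The exo para structure comes with a reaction energy on the exo para path of -11.6 kcal/mol in electronic energy between the separate, relaxed molecules of the two sides at ωB97M-V/def2-TZVP//B3LYP-D3(BJ)/def2-SVP in the gas phase. Next comes a reaction energy on the exo meta path of -12.6 kcal/mol in electronic energy between the separate, relaxed molecules of the two sides at ωB97M-V/def2-TZVP//B3LYP-D3(BJ)/def2-SVP in the gas phase. The third product has a reaction energy on the endo para path of -12.4 kcal/mol in electronic energy between the separate, relaxed molecules of the two sides at ωB97M-V/def2-TZVP//B3LYP-D3(BJ)/def2-SVP in the gas phase. The fourth has a reaction energy on the endo meta path of -13.3 kcal/mol in electronic energy between the separate, relaxed molecules of the two sides at ωB97M-V/def2-TZVP//B3LYP-D3(BJ)/def2-SVP in the gas phase.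

A second set of barriers remains for the reader to set beside the first. The meta pairing shows a barrier of 14.0 kcal/mol in electronic energy above the separated molecules at B3LYP-D3(BJ)/def2-SVP in the gas phase on the endo meta path, beside a barrier of 16.0 kcal/mol in electronic energy above the separated molecules at B3LYP-D3(BJ)/def2-SVP in the gas phase on the exo meta path. The para pairing shows a barrier of 17.5 kcal/mol in electronic energy above the separated molecules at B3LYP-D3(BJ)/def2-SVP in the gas phase on the endo para path, beside a barrier of 19.0 kcal/mol in electronic energy above the separated molecules at B3LYP-D3(BJ)/def2-SVP in the gas phase on the exo para path.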